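`N#Cc1ccc(-c2ccc[c:3]([N:4]=[N+:2]=[N-:5])[n:8]2)cc1`

What sits at the reacting atoms? An azide group stands on C3 of a pyridine ring and is bonded there through N4. Beside C3 lies the ring nitrogen N8, which carries no substituent. The other ring neighbour of N8 is a carbon that bears a phenyl ring, and that phenyl ring has a cyano group para to the pyridine. The step is `N#Cc1ccc(-c2ccc[c:3]([N:4]=[N+:2]=[N-:5])[n:8]2)cc1>>N#Cc1ccc(-c2ccc[c:3]3[n:4][n:2][n:5][n:8]23)cc1`. As drawn, from left to right, this step is an azide-tetrazole ring closure.

How is the azide chain built? It runs from C3 through N4 and N2 to N5. As drawn, N4 is doubly bonded to N2, and N2 is doubly bonded to N5. N2, at the centre of the chain, has a formal positive charge. N5, at its free end, has a formal negative charge and is bonded to N2 alone.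

Which bonds change? One new bond forms: N8-N5 closes between the ring nitrogen and the free end of the chain. C3-N4, drawn single in the azide, gains double-bond character, while N4-N2, drawn double, drops in bond order. N2-N5, the link between the central and the terminal nitrogen, also stands among the changing bonds. No bond breaks. The cyano group and the phenyl ring stay outside the change.

What is new in the product, `N#Cc1ccc(-c2ccc[c:3]3[n:4][n:2][n:5][n:8]23)cc1`? A five-membered ring of C3, N4, N2, N5 and N8 now exists, and it shares C3 and N8 with the six-membered ring. N8 bears N5 beside its two carbon neighbours, and the drawn product has no formal charges.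

On geometries from B3LYP-D3(BJ)/def2-SVP throughout: electronic energies in the gas phase, with barriers from the reactant at its lowest located minimum. From B3LYP-D3(BJ)/def2-SVP to B3LYP-D3(BJ)/def2-TZVP this step's barrier goes from 21.3 kcal/mol to 20.6 kcal/mol: by -0.7 kcal/mol. For that change the class's median is -0.1 kcal/mol over 355 steps computed alike; eight of ten lie between -0.5 kcal/mol and +0.7 kcal/mol; this step lies under the lower end of that span. Between B3LYP-D3(BJ)/def2-SVP and B3LYP-D3(BJ)/def2-TZVP the class's median move is small, -0.1 kcal/mol: on a next step of this class computed alike it is the allowance that counts: 0.8 kcal/mol around the barrier at B3LYP-D3(BJ)/def2-SVP with the median added, as in eight of ten or more of these steps. Held against this step: the sum, 21.2 kcal/mol, lies 0.6 kcal/mol from the barrier at B3LYP-D3(BJ)/def2-TZVP, 20.6 kcal/mol: inside the allowance.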